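How much does the barrier of this step depend on the kind of calculation, and what should I allow for on a next step of the same kind?

Let us begin with what the structures show, reading the groups on each reacting atom from the reaction as drawn: `[NH:3]=[CH2:2].O=[C:6](O)[NH2:4]>>O=[C:6](O)[NH:3][CH2:2][NH2:4]`. The molecule on the left is methanimine. Its carbon, C2, carries two hydrogens, and its nitrogen, N3, carries one, and these two atoms are joined by a double bond. No other group sits on either atom. The partner is carbamic acid. Its central carbon, C6, carries a carbonyl oxygen, a hydroxyl group and an amino group, and the nitrogen of that amino group is N4, with two hydrogens on it.

What is called its class here: steps of two public data sets, computed anew, whose bonds form, break and change in order between the same elements and in the same pattern as this one's.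

Now follow the labels across the arrow. Four bonds change, all of them among the atoms C2, N3, C6 and N4. The bond C6-N4 breaks, which takes the amino group off the carbonyl carbon. A new bond, C2-N4, attaches that amino group to the imine carbon. A second new bond, N3-C6, attaches the imine nitrogen to the carbonyl carbon. C2-N3 drops to a single bond. At the saddle point these four reacting atoms form a ring of four atoms.

Count the hydrogens as well: N3 has one on each side of the arrow, N4 has two on each side, and C2 has two on each side. As drawn, no hydrogen changes its atom. The carbonyl oxygen and the hydroxyl group stay on C6 throughout. In the product, C2 bears two nitrogens, and N3 links C2 to C6.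

Electronic energies in the gas phase, barriers from the separated molecules; both levels on geometries from B3LYP-D3(BJ)/def2-SVP.

This step's barrier is 49.4 kcal/mol at M06-2X/def2-TZVP and 49.1 kcal/mol at ωB97M-V/def2-TZVP: it moves by -0.3 kcal/mol.

Over 106 steps of the class, computed alike, that change has a median of -0.8 kcal/mol; its middle eight tenths run from -1.7 kcal/mol to 0.0 kcal/mol: this step lies inside that span.

Add the class's median to a barrier at M06-2X/def2-TZVP: in eight of ten or more of these steps the sum lay within 0.9 kcal/mol of the barrier at ωB97M-V/def2-TZVP; on a next step of the class allow for as much.

This step's own sum, 48.6 kcal/mol, misses its barrier at ωB97M-V/def2-TZVP by 0.5 kcal/mol: within the allowance; taken as it is, the barrier at M06-2X/def2-TZVP misses that at ωB97M-V/def2-TZVP by 0.3 kcal/mol; this step is itself among the 106 steps counted.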